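The organic partner, the ketone piperidinoacetone, stands beside the iron complex, and the drawing gives it no bond to the metal: `C[C:5](CN1CCCCC1)=[O:1].[FeH2:8]<-1<-2(<-[P:3](C(C)C)(C(C)C)CC[NH:6]1CC[P]2(C(C)C)C(C)C)<-[C-]#[O+]>>C[C@@H:5](CN1CCCCC1)[O-:1].[FeH+:8]<-1<-2(<-[P:3](CC[NH:6]1CC[P]2(C(C)C)C(C)C)(C(C)C)C(C)C)<-[C-]#[O+]`. Its carbonyl carbon C5 carries O1, a methyl group and a methylene group joined to the nitrogen of a six-membered piperidine ring. That ring nitrogen is bonded to three carbons and holds no hydrogen. The two molecules lie together as a single complex at the start. Both geometries and energies stem from OrbMol v2 (a neural network potential). At the start Fe8 carries carbon monoxide and an amine pincer with two diisopropylphosphino arms, and arrows in the drawing mark ligands that give both electrons of the bond. Each phosphorus arm reaches N6 through an ethylene bridge, which closes a five-membered ring with Fe8 and N6. Fe8 also holds H8a and H8b, and N6 holds H6. The step is a hydride transfer from iron to a carbonyl carbon, which gives an ion pair. As the drawing has it, C5-H8a forms while Fe8-H8a breaks. The end drawing gives O1 a negative charge and a single bond to C5, gives Fe8 a positive charge, and keeps H8b on the metal. The complex was taken as a singlet throughout.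

Several matters stay open in the drawing. How far has H8a travelled from Fe8 towards C5 at the saddle? Does H6 already reach O1 there, or does it wait on N6? Once C5-H8a stands, does H8a lose all contact with iron, and do the anion and the cation part?

Bond lengths at the start and the end are left out, as too few were checked. C5-H8a is 1.66 Å at the saddle point, and at the transition state Fe8-H8a is 1.67 Å. O1···H6 is 1.87 Å at the saddle, and at the transition state N6-H6 stands at 1.03 Å. The carbonyl unit and the metal core complete the picture at this point. O1-C5 is 1.25 Å in the transition state. At the saddle point Fe8-H8b is 1.53 Å, and Fe8-N6 is 2.07 Å at the saddle point. Fe8-P3 is 2.23 Å at the transition state.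

The answers to the last questions come from the second minimum. At the end H6 is still on N6 and holds O1, and the two ions lie together as a pair. At the end H8a still bridges to Fe8, though no bond is drawn.

The energies come last. OrbMol v2 aims to copy ωB97M-V/def2-TZVPD; a small network trained at this level on like steps corrected the electronic energies. Zero-point energy is left out of the electronic energies, and a hydrogen moves in this step. The zero is the starting form, in gas-phase electronic energy. The path from the first minimum to the transition state crosses an 11.8 kcal/mol barrier. Just one starting arrangement and conformer of the partners was followed. The second minimum sits 4.9 kcal/mol above the first. This is one step of the cycle, from a complex treated as already formed.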